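What exactly changes, bond by bond, when this fluorinated aryl cyclobutene opens?

Start with the drawing, and with what sits on and beside the reacting atoms: `Fc1cccc([C:6]2=[CH:1][CH2:2][CH2:3]2)c1>>Fc1cccc([C:6]([CH:1]=[CH2:2])=[CH2:3])c1`.

The step drawn here, read from left to right, is an electrocyclic ring opening of a cyclobutene.

C6 carries the one substituent of the small ring, a fluorophenyl group, with the fluorine in the meta position relative to C6. C1 is the second alkene carbon and bears one hydrogen. C2 and C3 are methylene carbons with two hydrogens each, and neither bears any further group. C3 is bonded to C6 and C2 is bonded to C1, so the two methylene carbons stand next to the alkene, one at each end.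

The small ring of the reactant has four carbons: C6, C1, C2 and C3. Its double bond lies between C6 and C1, and its three remaining bonds are single. The changes all lie within this ring, and the fluorophenyl group is the same on both sides of the arrow.

One bond breaks: C2-C3, the single bond between the two methylene carbons. C2-C1 rises to a double bond. C6-C3 rises to a double bond. C1-C6 drops to a single bond.

What is new in the product, `[CH2:2]=[CH:1][C:6](=[CH2:3])c1cccc(F)c1`, is an open diene with two methylene ends: C2 is now doubly bonded to C1, which bears its one hydrogen, and C3 is now doubly bonded to C6, which bears the fluorophenyl group.

Both barriers count from the reactant at its lowest located minimum, at B3LYP-D3(BJ)/def2-SVP, with geometries and harmonic frequencies of that level, as an ideal gas at 298.15 K and 1 atm; in this class one molecule passes through the saddle point.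

A Gibbs free energy of activation adds to the electronic barrier the changes in zero-point energy, thermal enthalpy and, times minus the temperature, entropy.

A correction of -1.6 kcal/mol leads from 35.5 kcal/mol in electronic energy to 33.9 kcal/mol in free energy.

Over 208 counted reactions of the class: a median of -1.8 kcal/mol, -2.5 kcal/mol to -1.3 kcal/mol for four in five; here it lies inside that range.

For a further reaction of the class: its electronic barrier less 1.8 kcal/mol, margin 0.7 kcal/mol: enough in at least four of five counted reactions.

Here: 35.5 kcal/mol less 1.8 kcal/mol leaves 33.7 kcal/mol, against 33.9 kcal/mol computed: 0.2 kcal/mol apart, inside the margin.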